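`CO[C:9]1=[CH:6][CH:8]=[CH:2][C@@H:3]1[SiH3:1]>>CO[C:9]1([SiH3:1])[CH:6]=[CH:8][CH:2]=[CH:3]1`

`Clc1ccc([C:9]2=[CH:6][CH:8]=[CH:2][C@H:3]2[SiH3:1])cc1>>Clc1ccc([C:9]2([SiH3:1])[CH:3]=[CH:2][CH:8]=[CH:6]2)cc1`

One class holds both reactions shown: taken from left to right as drawn, either one is a [1,5]-sigmatropic shift of a silyl group around a cyclopentadiene ring.

Both reactions share one frame: a five-membered carbon ring with two ring double bonds and a silyl group on one ring carbon, and each right-hand side is an isomer of its left-hand side. On the left-hand side the ring runs C9, C6, C8, C2, C3, and C3 carries the silyl silicon Si1 and one hydrogen. On the right-hand side Si1 stands on C9, and C3 carries hydrogen alone. The right-hand side has the new bond Si1-C9, and Si1-C3 is lost. The ring bonds differ as well: C9-C6 drops to a single bond, C8-C2 drops to a single bond, C3-C2 rises to a double bond and C6-C8 rises to a double bond. The one group that is changed stands on C9: the methoxy member has a methoxy group there, bonded through oxygen, and the 4-chlorophenyl member has a 4-chlorophenyl ring, bonded through the ring carbon opposite chlorine. On each side this group sits on an atom whose bonds change, and that atom is next to C3, the other ring atom whose bond to silicon changes.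

Lower means further towards the negative; at 1.0 kcal/mol or less apart, two reaction energies are too close to call; neither the kind of energy nor the medium changes: each number is an electronic reaction energy in the gas phase; one definition serves both members: right-hand side less left-hand side, taken between the reactant and the product, each at its lowest located minimum; reactants and products keep the structures optimised at B3LYP-D3(BJ)/def2-SVP, at whichever level their energy is computed.

The methoxy member's reaction energy at M06-2X/def2-TZVP amounts to 14.5 kcal/mol, the 4-chlorophenyl member's to 6.2 kcal/mol: the 4-chlorophenyl member is lower in reaction energy by 8.3 kcal/mol.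

At ωB97M-V/def2-TZVP the methoxy member shows a reaction energy of 14.1 kcal/mol, the 4-chlorophenyl member one of 5.4 kcal/mol, so that the 4-chlorophenyl member lies 8.7 kcal/mol lower.

The 4-chlorophenyl member's reaction energy less the methoxy member's equals the energy of an exchange on paper, in which the 4-chlorophenyl member's reaction runs forwards and the methoxy member's backwards.

Putting ωB97M-V/def2-TZVP in place of M06-2X/def2-TZVP shifts the methoxy member's reaction energy by -0.4 kcal/mol and the 4-chlorophenyl member's by -0.8 kcal/mol; the difference between the two changes by 0.4 kcal/mol, from -8.3 kcal/mol to -8.7 kcal/mol.

Within the class (132 counted pairs from 107 reactions), this change of level shifts a reaction energy by 0.4 kcal/mol and the difference within a pair by 0.3 kcal/mol, median sizes; in eight pairs out of ten the difference changes by at most 0.6 kcal/mol; a lower member can be named at M06-2X/def2-TZVP in 114 pairs: at ωB97M-V/def2-TZVP the same member is lower in 111, the other in none, and the call is too close in 3; this pair is part of that count.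

Given a further pair from this class, take the difference at ωB97M-V/def2-TZVP to be its value at M06-2X/def2-TZVP: within 0.6 kcal/mol of that value eight times out of ten; in 111 of the 114 ranked pairs the lower member stays the same; the 0.3 kcal/mol of a difference compares with 0.4 kcal/mol for a reaction energy on its own: larger, though not double; the accuracy of either level is not what these counts test.

Carried over unchanged, this pair's difference would be off by 0.4 kcal/mol, within the 0.6 kcal/mol allowed; and the 4-chlorophenyl member keeps the lower reaction energy from M06-2X/def2-TZVP to ωB97M-V/def2-TZVP.

How often such an estimate holds was counted on some computed cases of the class; for further cases it may hold less often.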